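Which bonds have to be made and broken in `CC(=O)[C:7](C)=[N+:9]=[N-:5].COC[N:2]=[CH2:4]>>COC[N:2]1[N:5]=[N:9][C@:7](C)(C(C)=O)[CH2:4]1`? The step drawn here, read from left to right, is a 1,3-dipolar cycloaddition of a diazo compound to an imine. Start with the diazo compound on the left. C7 is its diazo carbon, and it carries a methyl group and an acetyl group. N9, bonded to C7, bears the formal positive charge, and N5, the terminal nitrogen, bears the formal negative charge. What about the partner? In the imine, C4 is a methylene end, double-bonded to N2, and N2 carries a methoxymethyl group. Which atoms meet? Two bonds form: C7-C4 joins the diazo carbon to the methylene end, and N5-N2 joins the terminal nitrogen to the imine nitrogen. C7-N9 drops to a single bond, and C4-N2 drops to a single bond. What do you have on the right? A five-membered ring of N2, N5, N9, C7 and C4, with no formal charge on N9 or N5. In this product, C7 carries four different groups and is drawn with one defined configuration. Every structure stays as optimised in the gas phase; a solvent model changes the energy alone; the zero of every barrier is the separated molecules; the level is B3LYP-D3(BJ)/def2-SVP throughout, and the kind of energy is electronic. For this step a barrier of 16.0 kcal/mol in a conductor-like polarizable continuum model of acetonitrile stands beside one of 14.6 kcal/mol in the SMD (solvation model based on density) continuum model of acetonitrile, a shift of -1.4 kcal/mol with the change of model. In the class as counted, 65 steps, the barrier shifts by a median of -0.9 kcal/mol, in eight of ten steps by -1.5 kcal/mol to -0.4 kcal/mol; this step, itself counted, lies within that span. With a further step of the class in view, take 0.9 kcal/mol off the value in the conductor-like model of acetonitrile, and the result estimates that step's barrier in the SMD model of acetonitrile, plus or minus 0.6 kcal/mol, the farthest that the span runs from its median; such a margin leaves each model's own error aside; the margin of this class is larger than half of its median shift (0.6 kcal/mol against 0.9 kcal/mol): in eight of ten counted steps the barrier shifts the same way, by -1.5 kcal/mol at one end and -0.4 kcal/mol at the other. With this step's own numbers the rule reads 16.0 kcal/mol less 0.9 kcal/mol, or 15.1 kcal/mol; the barrier computed in the SMD model of acetonitrile is 14.6 kcal/mol, and that leaves 0.5 kcal/mol, inside the margin; without the 0.9 kcal/mol of the rule the gap is 1.4 kcal/mol.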